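`C/[N+:6]([CH2-:7])=[CH:8]/[C:3](C)=O.C/[CH:1]=[CH:2]\C(F)(F)F`

The two reactions differ in one group, the substituent on C2 of the alkene: trifluoromethyl in `C/[CH:1]=[CH:2]\C(F)(F)F`, trifluoromethoxy in `C/[CH:1]=[CH:2]\OC(F)(F)F`. Everything else is shared, including the methyl group on C1 and the dipole `C/[N+:6]([CH2-:7])=[CH:8]/[C:3](C)=O`, in which N6 carries a methyl group, the methylene end C7 and the carbon C8, and C8 bears an acetyl group through C3. The trifluoromethyl reaction is drawn as `C/[N+:6]([CH2-:7])=[CH:8]/[C:3](C)=O.C/[CH:1]=[CH:2]\C(F)(F)F>>C[N:6]1[CH2:7][C@H:2](C(F)(F)F)[C@H:1](C)[C@@H:8]1[C:3](C)=O`. Two bonds form, C8-C1 and C7-C2, and C1-C2 and N6-C8 each drop to a single bond. The product `C[C:3](=O)[C@H:8]1[C@@H:1](C)[C@@H:2](C(F)(F)F)[CH2:7][N:6]1C` is a five-membered ring with one nitrogen in it, and its trifluoromethoxy counterpart is `C[C:3](=O)[C@@H:8]1[C@H:1](C)[C@H:2](OC(F)(F)F)[CH2:7][N:6]1C`. The change therefore sits directly on an atom that gains a bond, and C1, the carbon of the other new bond, is its neighbour. In the second member, an oxygen stands between C2 and the trifluoromethyl unit.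

What does the swap do to the barrier? What does it do to C7-C2 and C8-C1 at the transition state? And where does the step end?

For the energies, here the level is ωB97M-V/def2-TZVP//B3LYP-D3(BJ)/def2-SVP in the gas phase, energies are told in electronic energy and a barrier is measured from the separated molecules, save where something else is named. In the calculation, going from the trifluoromethyl member to the trifluoromethoxy member raises the barrier in electronic energy above the separated molecules at ωB97M-V/def2-TZVP//B3LYP-D3(BJ)/def2-SVP in the gas phase by 4.4 kcal/mol, from 3.4 kcal/mol to 7.8 kcal/mol.

The transition states come next. With methyl as the reference group, the trifluoromethyl member has an exo structure with the acetyl carbonyl s-cis to N6-C8, and the trifluoromethoxy member has an exo structure with that carbonyl also s-cis. For the bonds, bond orders are Wiberg bond orders in the IAO basis, at B3LYP-D3(BJ)/def2-SVP. Along the path, the transition state is early in both members. The changed carbon is C2, and the bond to ask about is C7-C2, then C8-C1 at the neighbouring carbon. How far has each bond come in the two members? Here the two members are about the same in the mean share of their change in bond order that the two forming bonds have made, the share of its change in bond order that C8-C1 has made and the share of its change in bond order that C7-C2 has made, all at the transition state. Which of the two bonds is further along in the trifluoromethoxy member? In that structure, at the transition state of the trifluoromethoxy member, C8-C1 is less advanced than C7-C2.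

How evenly do the two new bonds change? The computed structures give the answer: the synchronicity at the transition state of the trifluoromethoxy member, 0.72, is smaller than that at the transition state of the trifluoromethyl member, 0.80.

Now the end of the step. The calculation finds that the reaction energy in electronic energy between the separate, relaxed molecules of the two sides at ωB97M-V/def2-TZVP//B3LYP-D3(BJ)/def2-SVP in the gas phase for the trifluoromethyl member, -57.0 kcal/mol, and that for the trifluoromethoxy member, -57.4 kcal/mol, are about the same.

The barriers remain to be read once more, at the level of the geometry optimisation. Computed on the optimised structures, the barrier in electronic energy above the separated molecules at B3LYP-D3(BJ)/def2-SVP in the gas phase for the trifluoromethyl member, -2.3 kcal/mol, is lower than that for the trifluoromethoxy member, 2.9 kcal/mol.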